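Notes to self on the methanol addition to the acyl nitroso compound. The forecaster could see the drawn structures, the list of bonds that change, and the level and medium asked for. It could see no energy, no length and no bond order of the calculation. The reaction as drawn is `CC(C)C(=O)[N:6]=[O:9].C[OH:8]>>CC(C)C(=O)[N:6]([OH:9])[O:8]C`. To fix the names: partner A is `CC(C)C(=O)[N:6]=[O:9]`, which bears N6 and O9, and partner B is `C[OH:8]`, which bears H8 and O8.

Reading the drawing is simple. N6-O8 forms and O9-H8 forms, while O8-H8 breaks. N6-O9 is drawn double on the left and single on the right. The four reacting atoms N6, O8, H8 and O9 close a ring of four at the transition state. The isopropyl group and the carbonyl group are drawn unchanged on both sides, and so is the methyl group of the alcohol.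

Now the forecaster's line of thought. The forecaster pictured a single four-centre event, in which the alcohol oxygen would add to nitrogen while the proton would be handed across to the nitroso oxygen. The forecaster reasoned that the proton would have to bridge two oxygens kept close by the new bond to nitrogen, and that this should cost energy. Against that, the forecaster argued that the neighbouring carbonyl group should make the nitrogen a willing target for the alcohol oxygen. The forecaster also thought that trading a weak pi bond and the O8-H8 bond for two single bonds should release energy, and that this should bring the barrier down. The forecaster assumed that the two alkyl groups would be spectators. For the proton, the forecaster expected a position roughly midway between the oxygens, though it should still sit nearer to the oxygen it started on. The forecaster reasoned that the attack on nitrogen would be the more advanced part. For the transition state as a whole, the forecaster concluded that it should be central.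

On to the calculation, geometry to begin with. The saddle point shows lengths of 1.65 Å for N6-O8 and 1.35 Å for O9-H8 and 1.16 Å for O8-H8 at the transition state. For reference, the path starts with O8-H8 measuring 0.97 Å at the reactant end of the path and finishes with O9-H8 measuring 0.98 Å at the product end of the path. On where the proton sits, O8-H8 at the transition state, 1.16 Å, is shorter than O9-H8, 1.35 Å.

A convention for what comes next: by bond order is meant the Wiberg bond order in the IAO basis, by charge the IAO charge, at B3LYP-D3(BJ)/def2-SVP. In these terms N6-O8 stands at 70% of its change in bond order at the transition state, and O9-H8 stands at 40% of its change in bond order. For the bond that is given up, O8-H8 stands at 39% of its change in bond order. Over the whole set, the three forming and breaking bonds have made 50% of their change in bond order on average. As for charge flow between the molecules, partner B has given up 0.34 e of charge at the transition state.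

Then the energies, and their convention: what follows is electronic energy at ωB97M-V/def2-TZVP on geometries from B3LYP-D3(BJ)/def2-SVP in the gas phase wherever nothing else is named, with each barrier counted from the complex of the two partners. The calculation gives a barrier of 45.7 kcal/mol in electronic energy above the complex of the two partners at ωB97M-V/def2-TZVP//B3LYP-D3(BJ)/def2-SVP in the gas phase. Across the functionals, the same saddle point gives a barrier in electronic energy above the complex of the two partners in the gas phase of 44.3 kcal/mol at B3LYP-D3(BJ)/def2-SVP, 46.5 kcal/mol at M06-2X/def2-TZVP and 45.7 kcal/mol at ωB97M-V/def2-TZVP. Between the ends of the path the calculation gives a reaction energy of 1.4 kcal/mol in electronic energy between the minima at the two ends of the path at ωB97M-V/def2-TZVP//B3LYP-D3(BJ)/def2-SVP in the gas phase. The decomposition at the saddle point gives 16.3 kcal/mol of electronic energy to distort partner A into its transition-state shape at B3LYP-D3(BJ)/def2-SVP in the gas phase. The alcohol needs 18.9 kcal/mol of electronic energy to distort partner B into its transition-state shape at B3LYP-D3(BJ)/def2-SVP in the gas phase. What comes back is an electronic interaction energy of -2.1 kcal/mol between the two distorted partners at the transition state at B3LYP-D3(BJ)/def2-SVP in the gas phase.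

Verdicts, item by item. On the height of the barrier: the blind forecast of 27.0 kcal/mol for the barrier in electronic energy above the complex of the two partners at ωB97M-V/def2-TZVP//B3LYP-D3(BJ)/def2-SVP in the gas phase came out 18.7 kcal/mol too low. On the new bond to the proton: the blind forecast of 1.30 Å for O9-H8 at the transition state came out 0.05 Å too short, which counts as a hit. On the old bond to the proton: the forecast of 1.18 Å for O8-H8 came out 0.02 Å too long, which counts as a hit. On the position of the transition state: the blind forecast that the transition state would be central holds: this is a central transition state.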